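`F/[CH:4]=[CH:7]/[CH:2]=[CH2:6].C[N:1]=[O:8]`

A fluorine atom sits on C4, one end of the four-carbon chain of the diene `[CH2:6]=[CH:2]/[CH:7]=[CH:4]/F`, and C4 also carries one hydrogen. The other end of the chain, C6, is an unsubstituted methylene group. Between these two ends stand C7 and C2, each with one hydrogen. The chain runs C4, C7, C2, C6, with a double bond at each end. In the partner, nitrosomethane `C[N:1]=[O:8]`, a methyl group sits on N1, and N1 is double-bonded to O8, which carries no substituent. With labels on the reacting atoms, the two molecules are `F/[CH:4]=[CH:7]/[CH:2]=[CH2:6]` and `C[N:1]=[O:8]`, and the whole change is written `F/[CH:4]=[CH:7]/[CH:2]=[CH2:6].C[N:1]=[O:8]>>C[N:1]1[CH2:6][CH:2]=[CH:7][C@H:4](F)[O:8]1`.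

The methylene end of the diene attaches to the nitrogen, and the new bond C6-N1 forms. The fluorine-bearing end attaches to the oxygen, and the new bond C4-O8 forms. Two bonds form and none breaks. In the same step, C2-C7 rises to a double bond, while C6-C2, C7-C4 and N1-O8 each drop to a single bond. At the transition state the reacting atoms N1, C6, C2, C7, C4 and O8 form a ring of six atoms, on the exo approach.

The product `CN1CC=C[C@H](F)O1`, labelled `C[N:1]1[CH2:6][CH:2]=[CH:7][C@H:4](F)[O:8]1`, is a six-membered ring of four carbons, one nitrogen and one oxygen, with the nitrogen and the oxygen as ring neighbours. The methyl group remains on N1, which now stands between C6 and O8. The fluorine remains on C4, which now stands between C7 and O8 and is drawn as a stereocentre. C6 is a ring methylene group, and C2 and C7 are the two alkene carbons of the ring.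

A card of this reaction's class is counted over 54 reactions that we have computed ourselves, each with a path that joins its two ends; each is, as drawn, a hetero-Diels-Alder reaction of a diene with a heterodienophile; all of them are computed here along the path that takes the exo approach, form pairings other than those of a cyclopentadiene, a furan, butadiene or a 1-substituted open-chain diene with an aliphatic aldehyde, and have 7 to 10 non-hydrogen atoms in all. At ωB97M-V/def2-TZVP//B3LYP-D3(BJ)/def2-SVP in the gas phase, all energies are electronic; a barrier counts from the separated molecules. Eight of ten barriers of the card lie between 19.9 kcal/mol and 29.4 kcal/mol; the median is 22.3 kcal/mol. Tried on its own members, each left out in turn, the median of the others misses the calculated barrier by 2.8 kcal/mol on the mean; 52% of these estimates lie within two kcal/mol. Left out in its turn, this reaction is given 22.3 kcal/mol. The calculation gives a barrier of 20.8 kcal/mol. This barrier lies inside the span in which eight of ten of the card's barriers lie. The estimate missed by 1.5 kcal/mol, too high; that is smaller than the card's mean error of 2.8 kcal/mol. At the saddle point, for C6-N1 eight of ten of the card's reactions have 1.74 Å to 2.08 Å, the card estimates 1.95 Å, and the calculation gives 1.97 Å; for C4-O8 eight of ten of the card's reactions have 2.00 Å to 2.30 Å, the card estimates 2.19 Å, and the calculation gives 2.24 Å. Judged by how far the bond changes have come, the transition state is early.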